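`[O:4]=[C:3]([CH2:5][C@@H]1SC(=O)NC1=O)[NH:2][c:6]1[n:1]c2ccc(OC)cc2s1`

The moving part is the C3-N2 bond, which joins the carbonyl carbon C3 to the amide nitrogen N2.

`[O:4]=[C:3]([CH2:5][C@@H]1SC(=O)NC1=O)[NH:2][c:6]1[n:1]c2ccc(OC)cc2s1`

N2 also holds H2 and the benzothiazole carbon C6, while C3 holds O4 and the methylene C5, which leads on to the thiazolidinedione ring. N1 and the ring sulfur flank C6, and a methoxy group sits on the benzene half of the benzothiazole. The step is a turn around the carbon-nitrogen bond in an N-aryl amide. Before the turn C6 stands on the side of O4, and after the turn H2 does. Behind the energies and structures stands OrbMol v2, a neural network potential.

The forecaster took the start as the favoured form, with the ring sulfur touching O4, the ring coplanar with the amide, and H2 reaching a carbonyl of the thiazolidinedione ring. At the end, the forecaster pictured the bicyclic ring pushed against C5 and its substituent, with the contact between sulfur and O4 gone, H2 beside O4, and the dipoles worse aligned. Part of that cost seemed recoverable, as N1 could turn toward a methylene hydrogen or the ring's own donor, and the forecaster settled on a moderate climb. For the barrier, the forecaster reasoned that N2 already shared its lone pair with the carbon-nitrogen double bond of the thiazole, which left less amide resonance to break than in a simple alkyl amide. Against that, the saddle point also gave up the stabilising contacts of the start, and the forecaster weighed the two influences together. With the lone pair of N2 out of line with the carbonyl at the transition state, the forecaster also had the axis stretching.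

Counting starts at the starting minimum, with gas-phase electronic energy. The turn costs a 17.6 kcal/mol barrier. The barrier rests on one starting conformer. The second minimum sits 4.1 kcal/mol above the first, leaving 13.5 kcal/mol for the reverse step. On the barrier the forecaster offered 16.0 kcal/mol, which is 1.6 kcal/mol too low, and for end minus start the forecast came to 5.0 kcal/mol, 0.9 kcal/mol too high. The potential aims to copy ωB97M-V in def2-TZVPD.

Geometry next, axis first. C3-N2 reads 1.45 Å in the transition state, against 1.36 Å before the turn and 1.37 Å after the turn. The guess for the axis at the transition state, 1.44 Å, turned out 0.01 Å too short. Then the atoms around the axis. C3-O4 is 1.22 Å before the turn, 1.20 Å at the transition state and 1.21 Å after the turn, and C3-C5 comes to 1.50 Å at the saddle point, against 1.51 Å before the turn and 1.51 Å after the turn. The torsion O4-C3-N2-H2 goes from about 180° before the turn to 68° at the transition state and to about 5° after the turn, and the torsion angle O4-C3-N2-C6 goes from about 0° through -62° in the transition structure to about 180°. At the saddle point both groups on N2 lean toward O4, one on each face of the carbonyl plane. The sum of the three bond angles at N2 goes from 360° before the turn to about 340° in the transition structure and to 360° after the turn, and the tilt about C6-N2, counted from flat, reads about 35° at the saddle, against about 0° before the turn and about 10° after the turn. Only one of the two ways over the top was calculated.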